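`c1c[cH:7][c:6]([NH2:3])[o:5]1`

Three atoms make up the ring in which the bonds change: N3, C6 and C7, and this ring of the reacting atoms exists at the saddle point alone. In the reactant `c1c[cH:7][c:6]([NH2:3])[o:5]1` the amino group stands on C6, the ring carbon next to O5. In the product `C1=C[C@@H:7]([NH2:3])[C-:6]=[O+:5]1` the same nitrogen stands on the neighbouring carbon C7.

What must happen to the bonds? N3-C6 breaks and N3-C7 forms, so the amino group moves from one carbon to the next one. As drawn, C6 is left with a formal negative charge and O5 takes a formal positive one.

How is the climb to be counted, and where were the geometries found? The convention comes once, ahead of any energy: barriers are counted from the minimum at the reactant end of the path; unless something else is named they are given in electronic energy, in the gas phase, at B3LYP-D3(BJ)/def2-SVP.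

How high does the saddle point stand at the level of its own geometry? The calculation gives a barrier of 87.9 kcal/mol in electronic energy above the minimum at the reactant end of the path at B3LYP-D3(BJ)/def2-SVP in the gas phase. For the step as a whole it gives a reaction energy of 71.9 kcal/mol in electronic energy between the minima at the two ends of the path at B3LYP-D3(BJ)/def2-SVP in the gas phase.

What does the same functional give when its dispersion term is left off? A single point on each of the optimised structures gives a barrier of 88.4 kcal/mol in electronic energy above the minimum at the reactant end of the path at B3LYP/def2-SVP//B3LYP-D3(BJ)/def2-SVP in the gas phase. As for the shift, going from B3LYP-D3(BJ)/def2-SVP to B3LYP/def2-SVP//B3LYP-D3(BJ)/def2-SVP, in electronic energy in the gas phase, moves the barrier, counted from the minimum at the reactant end of the path, by 0.5 kcal/mol, which counts as about the same. The reaction energy is treated in the same way, and the calculation gives a reaction energy of 72.2 kcal/mol in electronic energy between the minima at the two ends of the path at B3LYP/def2-SVP//B3LYP-D3(BJ)/def2-SVP in the gas phase.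

What does the other functional, with its other basis set, give for the same structures? Here the calculation gives a barrier of 85.2 kcal/mol in electronic energy above the minimum at the reactant end of the path at M06-2X/def2-TZVP//B3LYP-D3(BJ)/def2-SVP in the gas phase. Beside it stands a reaction energy of 68.9 kcal/mol in electronic energy between the minima at the two ends of the path at M06-2X/def2-TZVP//B3LYP-D3(BJ)/def2-SVP in the gas phase.

How does this barrier compare with the one at the geometry's own level? According to the calculation, going from B3LYP-D3(BJ)/def2-SVP to M06-2X/def2-TZVP//B3LYP-D3(BJ)/def2-SVP, in electronic energy in the gas phase, lowers the barrier, counted from the minimum at the reactant end of the path, by 2.7 kcal/mol.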